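In the drawn step `CS[C:8](=[S:6])[O:2][C:1](C)(C(=O)N(C)C)[CH3:7]>>CS[C:8]([SH:6])=[O:2].CN(C)C(=O)[C:1](C)=[CH2:7]`, the bond H7-S6 has to be made, and the bonds H7-C7 and C1-O2 have to be broken. As drawn, from left to right, this step is a Chugaev elimination. The reactant is a dithiocarbonate ester of a hydroxy amide. Its C8 carries a methylthio group, the doubly bonded sulfur S6 and the singly bonded oxygen O2, and O2 links C8 to C1. Four groups sit on C1: O2, a methyl group, the dimethylamide group through its carbonyl carbon, and the methyl carbon C7, which holds H7 among its three hydrogens. Two molecules stand on the product side. One is a small sulfur compound in which C8 holds the methylthio group, O2 as a carbonyl oxygen, and S6 as a thiol sulfur. The other is an unsaturated amide in which C1 keeps its methyl group and the dimethylamide group, and C7 is a methylene end. H7 passes from C7 to S6. C7-C1 rises to a double bond, O2-C8 rises to a double bond, and C8-S6 drops to a single bond. At the transition state the reacting atoms form a ring of six atoms. The geometries come from B3LYP-D3(BJ)/def2-SVP and stay the same at both levels; the energies are electronic, in the gas phase; a reaction energy is the difference between the separate, relaxed molecules of the two sides. At B3LYP/def2-SVP this step's reaction energy is 3.3 kcal/mol; at B3LYP-D3(BJ)/def2-SVP it is 13.7 kcal/mol: a shift of +10.4 kcal/mol. Among the 224 steps counted for this class, shifts run from +5.5 kcal/mol to +10.0 kcal/mol in eight cases of ten, with a median of +7.8 kcal/mol; among those counted, this step lies over that span. Given a further step of the class, the estimate of the reaction energy at B3LYP-D3(BJ)/def2-SVP is the value at B3LYP/def2-SVP plus 7.8 kcal/mol, usually to within 2.3 kcal/mol, that span's farthest reach from its median; that margin is on the change of level alone. This step by the rule: 3.3 kcal/mol plus 7.8 kcal/mol comes to 11.1 kcal/mol; the value computed at B3LYP-D3(BJ)/def2-SVP is 13.7 kcal/mol, a gap of 2.6 kcal/mol, outside the margin; if the 7.8 kcal/mol is left out, the gap comes to 10.4 kcal/mol.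

How often such an estimate holds was counted on some computed cases of the class; for further cases it may hold less often.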